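A forecaster working from the drawings could see two small molecules, the bonds that change, the level of theory and the medium, and could see no number from the calculation. Partner A is `C[C:8](C)=[C:1]([CH3:7])O`, which bears C1, H7, C7 and C8, and partner B is `[CH2:3]=[C:2](C)C`, which bears C2 and C3. Partner A carries a hydroxyl group on C1, and C1 also holds the methyl carbon C7 and a double bond to C8. C8 bears two methyl groups. Partner B has a double bond from C2 to the methylene end C3, and C2 bears two methyl groups as well. In this step C7-H7 breaks, C3-H7 forms, and C8-C2 closes as the new bond between the partners. C1-C7 rises to a double bond, while C8-C1 and C2-C3 each drop to a single bond. The reacting atoms C1, C7, H7, C3, C2 and C8 form a ring of six atoms at the transition state. In the product C2 and C8 are each bonded to four carbons.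

The forecaster reasoned that the hydroxyl group would make partner A electron rich and push electron density toward C8. That push should help C8 attack C2. Against this the forecaster argued that the new bond would join two fully substituted carbons at a severe cost. It assumed that this cost would fall on both the transition state and the product. It reasoned that partner B would bring no activating group to draw partner A in. The forecaster concluded that the barrier would stand above those of activated reactions of this type. The forecaster expected C8-C2 to stay long at the transition state because the two substituted carbons would resist close approach. H7 was expected to stand about midway through its move from C7 to C3. The forecaster pictured a transition state near the middle of the path, resembling neither end.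

Now to what the calculation makes of these two molecules. Before any energy, the ground rule: barriers are counted from the separated molecules; unless something else is named they are given in electronic energy, in the gas phase, at ωB97M-V/def2-TZVP//B3LYP-D3(BJ)/def2-SVP. A practical chemist asks first what it costs to bend each molecule into the shape it has at the top of the climb. The bill opens with 41.7 kcal/mol of electronic energy to distort partner A into its transition-state shape at B3LYP-D3(BJ)/def2-SVP in the gas phase. Next on the bill comes 18.5 kcal/mol of electronic energy to distort partner B into its transition-state shape at B3LYP-D3(BJ)/def2-SVP in the gas phase. Working against that bill stands an electronic interaction energy of -29.8 kcal/mol between the two distorted partners at the transition state at B3LYP-D3(BJ)/def2-SVP in the gas phase. With those costs on the table, the height of the climb is the next question. The first figure for it is a barrier of 30.5 kcal/mol in electronic energy above the separated molecules at B3LYP-D3(BJ)/def2-SVP in the gas phase. The figure under the ground rule comes to a barrier of 39.7 kcal/mol in electronic energy above the separated molecules at ωB97M-V/def2-TZVP//B3LYP-D3(BJ)/def2-SVP in the gas phase. The blind forecast of 38.0 kcal/mol for the barrier in electronic energy above the separated molecules at ωB97M-V/def2-TZVP//B3LYP-D3(BJ)/def2-SVP in the gas phase lies 1.7 kcal/mol under the calculated value and counts as a hit.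

A chemist also wants to know where the hydrogen stands at the top of the climb. The bond it leaves runs from C7-H7 at 1.10 Å at the reactant end of the path to C7-H7 at 1.46 Å at the transition state. The carbon that receives it ends with C3-H7 at 1.10 Å at the product end of the path and passes through C3-H7 at 1.34 Å at the transition state. The forecast of 1.40 Å for C3-H7 is 0.06 Å longer than the calculated value and counts as a hit. The bond that ties the two partners to each other finishes with C8-C2 at 1.60 Å at the product end of the path and passes through C8-C2 at 2.47 Å at the transition state. The forecast of 2.22 Å for C8-C2 is 0.25 Å shorter than the calculated value.

Lengths alone leave open how far each bond has come, and that calls for a second measure. Bond orders are Wiberg bond orders in the IAO basis and charges are IAO charges, at B3LYP-D3(BJ)/def2-SVP. The carbon frame shows a bond order of 1.31 for C1-C7 at the transition state, a bond order of 1.42 for C8-C1 and a bond order of 1.36 for C2-C3. On the two bonds to the hydrogen, C7-H7 has made 57% of its change in bond order, and C3-H7 has made 53% of its change in bond order. At the transition state, C7-H7 and C3-H7 are about equally far along. For the carbon-carbon bond between the partners, C8-C2 has made 33% of its change in bond order at the transition state. On average the three forming and breaking bonds stand at 48% of their change in bond order, with a synchronicity of 0.85 at the transition state. The blind forecast that the transition state would be central holds: the saddle point is central.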